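`C/[N:8]=[N+:9](\C)[N-:2]C(=O)C(F)(F)F.FC(F)[C:3]#[CH:5]>>C[N:8]1[N:9](C)[N:2](C(=O)C(F)(F)F)[CH:5]=[C:3]1C(F)F`

`C/[N:8]=[N+:9](\C)[N-:2]C(=O)C(F)(F)F.C[C:3]#[CH:5]>>C[N:8]1[N:9](C)[N:2](C(=O)C(F)(F)F)[CH:5]=[C:3]1C`

Each of the two reactions drawn here, read from left to right, is a 1,3-dipolar cycloaddition of an azimine to an alkyne.

The difluoromethyl member and the methyl member start from the same azimine, a chain of three nitrogens, N8, N9 and N2. N8 and N9 each carry a methyl group, and N2 carries a trifluoroacetyl group. As drawn, N8 is joined to N9 by a double bond, N9 bears the positive formal charge and N2 bears the negative one. The other partner in each reaction is a terminal alkyne, with its triple bond between C3 and C5 and a hydrogen on C5.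

The bond changes are the same in both members. N8-C3 forms and N2-C5 forms, closing a five-membered ring of three nitrogens and two carbons. No bond breaks in the drawing. N8-N9 drops to a single bond, and C3-C5 goes from a triple bond to a double bond.

The one group that is changed stands on C3, directly on a reacting atom, the carbon that takes the new bond to N8. It is a difluoromethyl group in the difluoromethyl member and a methyl group in the methyl member.

Each product is a neutral ring with no formal charges, and it keeps the changed group on C3, the hydrogen on C5, the two methyl groups on N8 and N9, and the trifluoroacetyl group on N2.

Gaps of 1.0 kcal/mol or less are left uncalled; either member's barrier starts from the separated molecules; the level and the medium stay the same throughout: B3LYP-D3(BJ)/def2-SVP, in the gas phase; the geometries come from B3LYP-D3(BJ)/def2-SVP for both kinds of energy, the harmonic frequencies from the same level; for the free energies every molecule counts as an ideal gas at 1 atm and 298.15 K; from two separated molecules a barrier in free energy also counts the free motion that is lost when the two move as one at the saddle point, which the electronic energy leaves out.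

In electronic energy one finds a barrier of 2.7 kcal/mol for the difluoromethyl member and of 8.3 kcal/mol for the methyl member; the difluoromethyl member's is the lower by 5.6 kcal/mol.

In free energy the barrier is 17.1 kcal/mol for the difluoromethyl member and 23.1 kcal/mol for the methyl member; the gap is 6.0 kcal/mol, and the lower barrier is the difluoromethyl member's.

The barriers move by +14.4 kcal/mol for the difluoromethyl member and by +14.8 kcal/mol for the methyl member between electronic energy and free energy; the gap, the methyl member's barrier less the difluoromethyl member's, goes from +5.6 kcal/mol to +6.0 kcal/mol: a move of 0.4 kcal/mol.

Over 532 counted pairs, made of 359 reactions of this class, a single barrier moves by a median of 13.1 kcal/mol, the gap of a pair by a median of 0.5 kcal/mol, signs left aside; eight of ten gaps keep within 1.0 kcal/mol; 355 of the pairs have a gap that is called in electronic energy: in free energy the order is kept in 315 of these, turned round in 1 and too close to call in 39; this pair is one of those counted.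

As for a further pair of this class, the gap in electronic energy carries over to free energy as it is, within 1.0 kcal/mol in eight cases of ten; against a gap's 0.5 kcal/mol, a barrier's own median move is 13.1 kcal/mol: twice as much or more; the 1.0 kcal/mol comes from the spread of the gaps' moves and holds nothing of the error of the harmonic treatment.

For this pair the gap's move is 0.4 kcal/mol: within the 1.0 kcal/mol of eight in ten; the pair's order holds: the difluoromethyl member has the lower barrier in electronic energy and in free energy.

How often such an estimate holds was counted on some computed cases of the class; for further cases it may hold less often.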